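Read the groups off the drawing: `[CH:4]#[N+:7][CH2-:9].Fc1ccccc1[C:3]#[CH:6]>>Fc1ccccc1[C:3]1=[CH:6][CH2:9][N:7]=[CH:4]1`. The ylide, `[CH:4]#[N+:7][CH2-:9]`, carries hydrogen alone on its two carbon ends: one hydrogen on C4 and two on C9. N7 stands between them with no group of its own, joined to C4 by a triple bond and to C9 by a single bond. The drawing gives N7 the formal positive charge and C9 the formal negative one. The alkyne, `Fc1ccccc1[C:3]#[CH:6]`, has two different ends. C6 is the terminal carbon and bears one hydrogen. C3 bears a benzene ring, and that ring has a fluorine on the carbon next to the one joined to C3. Of the four carbons that take up new bonds, C3 alone bears something other than hydrogen, and the fluorine stands on none of them.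

As drawn, from left to right, this step is a 1,3-dipolar cycloaddition of a nitrile ylide to an alkyne.

Two bonds form, C4-C3 and C9-C6. They join the two ends of the ylide to the two ends of the alkyne: C4 goes to the carbon with the aryl group, and C9 goes to the terminal carbon. No bond breaks as drawn. C3-C6 is drawn triple in the alkyne and double in the product. The carbon-nitrogen triple bond of the ylide is likewise drawn double in the product. Both formal charges of the ylide are absent from the product.

The product, `Fc1ccccc1[C:3]1=[CH:6][CH2:9][N:7]=[CH:4]1`, holds a five-membered ring of four carbons and one nitrogen. Going round it from the carbon with the aryl group, the atoms are C3, C6, C9, N7 and C4, then back to C3. C3 and C6 share one ring double bond, and N7 and C4 share the other. C9 lies between C6 and N7 with single bonds alone. C3 keeps the aryl group, C6 and C4 keep one hydrogen each, and C9 keeps its two. The fluorine-bearing ring comes through unchanged as drawn.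

A bond's progress is the share made of its change in Wiberg bond order from end to end of the path; the energies, electronic, in the gas phase, at B3LYP-D3(BJ)/def2-SVP, count from the complex of the two partners. 11.5 kcal/mol up to the saddle point, -86.9 kcal/mol from end to end of the path. The saddle point in numbers: C4-C3 2.50 Å (bond order 0.18) and C9-C6 2.41 Å (bond order 0.23). On the mean the two forming bonds have come 20% of their way at the saddle point; the 207 steps of its class computed alike show a median of 19%, eight of ten between 16% and 20%: this step lies at the upper edge of that span, within a point of its end. These steps split at their median reaction energy, -86.8 kcal/mol: the more downhill half has its saddle points at a median of 18%, the other half at 19%: within a point of each other: in this class the two halves do not part; this step is of the more downhill half. Its class beside two others computed alike, in the order of their median reaction energies; each gives that median and the median of how far the bonds have come at the saddle points: this step's own class, 207 steps: -86.8 kcal/mol, 19%; 35 steps of the kind a haloboration of an alkyne, boron and the halogen adding to one side over four centres: -12.2 kcal/mol, 41%; 224 steps of the kind a retro-Diels-Alder loss of an alkyne from a 7-oxanorbornadiene to a furan: +11.2 kcal/mol, 60%. Eight of ten or more of the steps of this step's class keep within 3 points of its median; allow for as much on a next step of the class.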